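Problem as set: `C[C@H:6]([C:2]#N)[CH2:8][CH:5]=O>>C[CH:6]=[CH2:8].N#[C:2][CH:5]=O`. One reactant, `C[C@H:6]([C:2]#N)[CH2:8][CH:5]=O`, gives propene, `[CH2:8]=[CH:6]C`, and the cyano aldehyde `N#[C:2][CH:5]=O`. How high is the barrier, and how long are C5-C2, C6-C2 and C8-C5 at the transition state?

The data set of Grambow, Pattanaik and Green gives the saddle point and the energies at B97-D3/def2-mSVP: electronic energies in the gas phase, each side as the set optimised it, the molecules of a side together as one complex. Ours, at B3LYP-D3(BJ)/def2-SVP on the set's geometries, are the bond orders (Wiberg, IAO basis), the IAO charges and any energy named at that level. The set checked that the motion of the imaginary mode fits the bonds that change, and it reports no path followed down from the saddle point.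

Solution. Read the structures as drawn. In the reactant C6 carries a methyl group, the cyano carbon C2 and the methylene C8, and C8 carries the aldehyde carbon C5. In the products C2 sits on C5. So C6-C2 breaks, C8-C5 breaks, C5-C2 forms, and C6-C8 rises to a double bond. The four reacting atoms C2, C6, C8 and C5 close a ring of four atoms at the saddle point.

How high? The forecaster reasoned that a four-membered arrangement with three bonds reorganising should overlap poorly. It reasoned that cleaving an unactivated carbon-carbon bond would be costly, and that two single bonds would have to be paid for before the new double bond gives anything back. The barrier was expected to lie above usual pericyclic values. The calculation gives a barrier above the reactant that comes to 70.3 kcal/mol. On the barrier: the blind forecast of 58.0 kcal/mol for the barrier was 12.3 kcal/mol too low. For the energy balance the calculation gives a reaction energy that comes to 28.9 kcal/mol. The back reaction has a reverse barrier of 41.4 kcal/mol above the products' complex.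

How long are the breaking bonds? The forecaster pictured the cyano carbon about equally placed between C6 and C5, so that C6-C2 should be stretched beyond a normal single bond. The forecaster thought that C8-C5 would have to be largely broken for propene to develop its double bond, so it should be stretched somewhat more than C6-C2. For reference, the calculation gives a C6-C2 distance of 1.47 Å in the reactant and a C8-C5 distance of 1.52 Å. The saddle point shows 1.72 Å for C5-C2 and 2.08 Å for C6-C2 and 1.72 Å for C8-C5 at the transition state. So the cyano carbon sits closer to C5 than to C6, rather than about equally between them as the forecaster pictured. On the bond to the cyano carbon: the forecast of 2.05 Å for C6-C2 was 0.03 Å too short, which counts as a hit. On the bond to the aldehyde carbon: the forecast of 2.15 Å for C8-C5 was 0.43 Å too long.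

How far has each breaking bond changed? In bond-order terms, C6-C2 has made 73% of its change in bond order, and C8-C5 has made 32% of its change in bond order. Note to self on these two: at the transition state, C6-C2 is further along than C8-C5. The new bond shows a bond order of 0.66 for C5-C2 at the transition state, and the propene bond shows a bond order of 1.19 for C6-C8.

In short: a barrier of 70.3 kcal/mol above the reactant at B97-D3/def2-mSVP; C5-C2 at 1.72 Å and C6-C2 at 2.08 Å and C8-C5 at 1.72 Å at the transition state.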